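I have a terminal alkyne and boron trichloride joining into one molecule: how far, and which way, is the reaction energy of that step corrected, and what margin do I keep on a further step?

Let us begin at the reacting atoms, with what the drawing shows. One molecule is the terminal alkyne `CC(C)(c1cc(F)cc(F)c1)[C:7]#[CH:5]`. Its triple bond joins C5, which carries the hydrogen, to C7, and the group on C7 is a quaternary carbon bearing two methyl groups and a phenyl ring with two fluorine atoms, both meta to that carbon. The other molecule is boron trichloride, `Cl[B:6](Cl)[Cl:8]`, with B6 as its boron and Cl8 as the chlorine that changes partners. The one molecule on the product side is `CC(C)(c1cc(F)cc(F)c1)/[C:7](=[CH:5]/[B:6](Cl)Cl)[Cl:8]`.

The step drawn here, read from left to right, is a haloboration of an alkyne, boron and the halogen adding to one side over four centres.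

Now the bonds. C5-B6 is a new bond, and it places the boron on the alkyne carbon that carries the hydrogen. C7-Cl8 is the other new bond, and it places the chlorine on the carbon that carries the quaternary group. B6-Cl8 breaks, which leaves the boron as a dichloroboryl group. C5-C7, a triple bond on the reactant side, is a double bond on the product side. As drawn, B6 and Cl8 stand cis across that double bond, with B6 trans to the quaternary carbon.

In this class two molecules become one; the level is B3LYP-D3(BJ)/def2-SVP in the gas phase, for geometries and harmonic frequencies too; a reaction energy here is the product side's energy less the reactant side's, taken between the separate, relaxed molecules of the two sides. In electronic energy the reaction energy is -24.0 kcal/mol, with zero-point energy -21.0 kcal/mol: this step's correction comes to +3.0 kcal/mol. Every vibration keeps some energy even at absolute zero, its zero-point energy, and the correction is the change of that energy; one molecule made from two has more vibrations than the two had together. Leaving the class aside and counting all 30,156 computed steps in which two molecules become one, none larger than 28 non-hydrogen atoms, the middle one of the corrections is +4.5 kcal/mol; four in five stay between +3.4 kcal/mol and +5.6 kcal/mol; a step of an unknown class can go by the rule by the count of molecules: add 4.5 kcal/mol to its electronic reaction energy, with a margin of 1.1 kcal/mol. That count is mostly of cycloadditions, though, and a whole class of any kind can lie outside its margin. Taken by itself, this class has 87 counted steps with a median correction of +2.7 kcal/mol, and +2.4 kcal/mol to +3.0 kcal/mol holds four in five; this step lies at the upper end of that range. On a further step of the class the estimate of the reaction energy with zero-point energy is its electronic reaction energy plus 2.7 kcal/mol, with a margin of 0.3 kcal/mol (how far that range reaches from its median: at least four in five of the counted steps stay within that margin); both margins are on the correction between the two kinds of energy, neither on the level's own error. On this step the rule by the count of molecules gives -19.5 kcal/mol against -21.0 kcal/mol computed: 1.5 kcal/mol apart, outside the count's margin of 1.1 kcal/mol. By the class's median, -24.0 kcal/mol plus 2.7 kcal/mol, the estimate for this step is -21.3 kcal/mol: a gap of 0.3 kcal/mol to the computed -21.0 kcal/mol, inside the class's margin of 0.3 kcal/mol; the nearer estimate is the class's.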